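`c1c[c:8]([N:3]=[N+:4]=[N-:6])[n:7]cc1C1OCCO1>>c1c[c:8]2[n:3][n:4][n:6][n:7]2cc1C1OCCO1`

`c1coc(-c2cc[c:8]([N:3]=[N+:4]=[N-:6])[n:7]c2)n1>>c1coc(-c2cc[c:8]3[n:3][n:4][n:6][n:7]3c2)n1`

The pair shown is made of two reactions of a single class: each time, from left to right as drawn, an azide-tetrazole ring closure.

The two structures differ at one position: the 1,3-dioxolan-2-yl member bears a saturated five-membered ring with two oxygen atoms, joined through the carbon between them, and the oxazol-2-yl member bears there an unsaturated five-membered ring with one oxygen and one nitrogen, likewise joined through the carbon between them. On the left-hand side of each reaction stands a pyridine ring with an azido group on the ring carbon C8, which is bonded to the ring nitrogen N7. The three azido nitrogens are N3, bonded to C8, then N4, then the terminal N6, drawn with a positive charge on N4 and a negative charge on N6. On the right-hand side stands a fused bicycle with no formal charges. In both reactions it has one bond that the left-hand side lacks, N7-N6, and as drawn no connection between atoms is gone. The new bond closes a ring through C8, N3, N4, N6 and N7. That tetrazole ring has five members and shares one edge with the six-membered ring. On both sides of each reaction, the changed group stands on the ring carbon para to C8. One unsubstituted ring carbon lies between that position and N7; the group is on no atom whose bonds change and next to none.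

Reaction energies are ranked with their signs, the more negative being the lower, and not ranked at 1.0 kcal/mol or less apart; what is compared throughout is the electronic reaction energy in the gas phase; both reaction energies are defined alike: the difference between the reactant and the product, each at its lowest located minimum, with the left-hand side subtracted; the structures of reactants and products were optimised once, at B3LYP-D3(BJ)/def2-SVP, and both levels use them.

At B3LYP-D3(BJ)/def2-SVP, 0.5 kcal/mol is computed as the reaction energy of the 1,3-dioxolan-2-yl member, 2.1 kcal/mol as that of the oxazol-2-yl member: a difference of 1.6 kcal/mol, and the 1,3-dioxolan-2-yl member lies lower.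

At B3LYP-D3(BJ)/def2-TZVP the 1,3-dioxolan-2-yl member shows a reaction energy of 0.4 kcal/mol, the oxazol-2-yl member one of 2.2 kcal/mol: the 1,3-dioxolan-2-yl member is lower in reaction energy by 1.8 kcal/mol.

Run the oxazol-2-yl member's reaction forwards and the 1,3-dioxolan-2-yl member's backwards, on paper: the energy of that exchange is the oxazol-2-yl member's reaction energy less the 1,3-dioxolan-2-yl member's.

Putting B3LYP-D3(BJ)/def2-TZVP in place of B3LYP-D3(BJ)/def2-SVP shifts the 1,3-dioxolan-2-yl member's reaction energy by -0.1 kcal/mol and the oxazol-2-yl member's by +0.1 kcal/mol: the difference goes from +1.6 kcal/mol to +1.8 kcal/mol, a change of 0.2 kcal/mol.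

In this class, where 447 pairs of 391 reactions are counted, the median shift of a reaction energy is 0.1 kcal/mol in size, the median change of a difference 0.1 kcal/mol; eight in ten differences change by 0.3 kcal/mol or less; 162 pairs can be ranked at B3LYP-D3(BJ)/def2-SVP, and at B3LYP-D3(BJ)/def2-TZVP the ranking is unchanged in 153, reversed in none and lost, as too close, in 9; the pairs counted for the class include this pair.

If a pair is a new one of this class, the difference at B3LYP-D3(BJ)/def2-SVP is kept as the estimate at B3LYP-D3(BJ)/def2-TZVP, with 0.3 kcal/mol either way covering eight cases out of ten; of the 162 ranked pairs the ranking survives in 153; in this class one reaction energy alone shifts no more than a difference changes: 0.1 kcal/mol against 0.1 kcal/mol in the median; the accuracy of either level is not what these counts test.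

Carried over unchanged, this pair's difference would be off by 0.2 kcal/mol, within the 0.3 kcal/mol allowed; and the 1,3-dioxolan-2-yl member keeps the lower reaction energy from B3LYP-D3(BJ)/def2-SVP to B3LYP-D3(BJ)/def2-TZVP.

How often such an estimate holds was counted on some computed cases of the class; for further cases it may hold less often.

With the geometries unchanged, a better level, ωB97M-V/def2-TZVP, gives reaction energies of -5.4 kcal/mol for the 1,3-dioxolan-2-yl member and -3.7 kcal/mol for the oxazol-2-yl member. In electronic energy each step is therefore downhill, not uphill.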